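Which bonds have to be made and broken in `O=[C:6]1[CH2:5][C:2](C(F)(F)F)=[CH:3][C@@H:8](c2ccccc2)[O:9]1>>O=[C:6]=[O:9].FC(F)(F)[C:2](=[CH2:5])/[CH:3]=[CH:8]\c1ccccc1`? Read from the labels, the six-membered ring of the reactant holds C6, C5, C2, C3, C8 and O9, with the trifluoromethyl group on C2, the phenyl group on C8 and a carbonyl oxygen on C6. C5-C6 breaks. C8-O9 breaks. Those two cuts release C6 and O9, with the carbonyl oxygen, as carbon dioxide, and O9-C6 rises to a double bond. The other four ring carbons stay joined in one open chain: C5-C2 rises to a double bond, C3-C8 rises to a double bond, and C2-C3 drops to a single bond. Between atoms that start out unbonded, nothing new forms; every change lies along the ring.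

The step drawn here, read from left to right, is a retro-hetero-Diels-Alder loss of carbon dioxide from a 3,6-dihydro-2-pyranone to a diene.

What has to be known before any barrier is quoted? The origin of the structures, to begin with. The saddle point and the minima on both sides were optimised at B3LYP-D3(BJ)/def2-SVP, and every other level here is a single point on those geometries. How high is this saddle point at that level? What does each other level give for it? How far does each number stand from the one before the single points? And does the reaction energy keep its sign from level to level?

Energies are given in electronic energy at B3LYP-D3(BJ)/def2-SVP in the gas phase, unless something else is named, and a barrier is counted from the reactant at its lowest located minimum. For this saddle point the calculation gives a barrier in electronic energy above the reactant at its lowest located minimum at B3LYP-D3(BJ)/def2-SVP in the gas phase that comes to 39.9 kcal/mol. The first single point changes the basis set alone, and the step then carries a barrier in electronic energy above the reactant at its lowest located minimum at B3LYP-D3(BJ)/def2-TZVP//B3LYP-D3(BJ)/def2-SVP in the gas phase that comes to 37.1 kcal/mol. Another functional on that basis set brings a barrier in electronic energy above the reactant at its lowest located minimum at PBE0-D3(BJ)/def2-TZVP//B3LYP-D3(BJ)/def2-SVP in the gas phase that comes to 43.4 kcal/mol. A third on that basis set stands at a barrier in electronic energy above the reactant at its lowest located minimum at ωB97M-V/def2-TZVP//B3LYP-D3(BJ)/def2-SVP in the gas phase that comes to 48.1 kcal/mol. The last level brings its own basis set and yields a barrier in electronic energy above the reactant at its lowest located minimum at M06-2X/6-311+G(d,p)//B3LYP-D3(BJ)/def2-SVP in the gas phase that comes to 47.3 kcal/mol.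

Now the two sides of the step, with the saddle point left out: what separates the reactant from carbon dioxide and the diene? Taken in the same order, the levels begin with a reaction energy in electronic energy between the separate, relaxed molecules of the two sides at B3LYP-D3(BJ)/def2-SVP in the gas phase that comes to 3.5 kcal/mol. Next comes a reaction energy in electronic energy between the separate, relaxed molecules of the two sides at B3LYP-D3(BJ)/def2-TZVP//B3LYP-D3(BJ)/def2-SVP in the gas phase that comes to -2.8 kcal/mol. After it stands a reaction energy in electronic energy between the separate, relaxed molecules of the two sides at PBE0-D3(BJ)/def2-TZVP//B3LYP-D3(BJ)/def2-SVP in the gas phase that comes to 5.6 kcal/mol. Then there is a reaction energy in electronic energy between the separate, relaxed molecules of the two sides at ωB97M-V/def2-TZVP//B3LYP-D3(BJ)/def2-SVP in the gas phase that comes to 3.4 kcal/mol. The round closes with a reaction energy in electronic energy between the separate, relaxed molecules of the two sides at M06-2X/6-311+G(d,p)//B3LYP-D3(BJ)/def2-SVP in the gas phase that comes to 2.7 kcal/mol.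

How far, then, does each single point stand from the barrier at the level of the geometry? In electronic energy in the gas phase, the change from B3LYP-D3(BJ)/def2-SVP to B3LYP-D3(BJ)/def2-TZVP//B3LYP-D3(BJ)/def2-SVP lowers the barrier, counted from the reactant at its lowest located minimum, by 2.8 kcal/mol. Next, in electronic energy in the gas phase, the change from B3LYP-D3(BJ)/def2-SVP to PBE0-D3(BJ)/def2-TZVP//B3LYP-D3(BJ)/def2-SVP raises the barrier, counted from the reactant at its lowest located minimum, by 3.6 kcal/mol. Then, in electronic energy in the gas phase, the change from B3LYP-D3(BJ)/def2-SVP to ωB97M-V/def2-TZVP//B3LYP-D3(BJ)/def2-SVP raises the barrier, counted from the reactant at its lowest located minimum, by 8.3 kcal/mol. And for the level with its own basis set, in electronic energy in the gas phase, the change from B3LYP-D3(BJ)/def2-SVP to M06-2X/6-311+G(d,p)//B3LYP-D3(BJ)/def2-SVP raises the barrier, counted from the reactant at its lowest located minimum, by 7.4 kcal/mol.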